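The discussion starts at the reactant end of the path, where each partner still has the bonds of its drawn structure. The reaction as drawn is `C[N-:2][N+:3]#[C:7]c1ccc(F)cc1.CC(=O)[C:5]#[CH:9]>>CC(=O)[c:5]1[n:2](C)[n:3][c:7](-c2ccc(F)cc2)[cH:9]1`.

As drawn, from left to right, this step is a 1,3-dipolar cycloaddition of a nitrile imine to an alkyne.

Take the left-hand partner, `C[N-:2][N+:3]#[C:7]c1ccc(F)cc1`. Its chain begins at N2, which carries a methyl group and the formal negative charge. N2 is bonded to N3, which bears the formal positive charge, and N3 is joined to C7 by a triple bond. C7 carries the para-fluorophenyl ring. The other partner, `CC(=O)[C:5]#[CH:9]`, is an alkyne: C5 and C9 share the triple bond, C5 carries the acetyl group and C9 carries a hydrogen.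

The drawn product `CC(=O)[c:5]1[cH:9][c:7](-c2ccc(F)cc2)[n:3][n:2]1C` contains a five-membered ring. In that ring the acetyl group stands on C5, the methyl group on N2 and the para-fluorophenyl ring on C7, with the hydrogen on C9. Two bonds form to close it: C7-C9 joins the aryl-bearing carbon to the alkyne carbon that carries the hydrogen, and N2-C5 joins the methyl-bearing nitrogen to the alkyne carbon that carries the acetyl group. N3 stays bonded to both N2 and C7. The drawing leaves the heights and the timing open.

Here the level is B3LYP-D3(BJ)/def2-SVP in the gas phase, energies are told in electronic energy and a barrier is measured from the complex of the two partners, save where something else is named. Charges are IAO charges and bond orders are Wiberg bond orders in the IAO basis.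

Where does the transition state lie? The transition state is reached at 14% of the stretch of the path in which the bonds change. The pairs to watch there are C7 with C9 and N2 with C5: once 14% of the stretch of the path in which the bonds change lies behind, the electronic energy at B3LYP-D3(BJ)/def2-SVP in the gas phase has come to 4.2 kcal/mol above the complex of the two partners; C7-C9 measures 2.28 Å (bond order 0.25), N2-C5 measures 2.68 Å (0.11). The computed climb to the transition state comes out as a barrier of 4.2 kcal/mol above the complex of the two partners, in electronic energy at B3LYP-D3(BJ)/def2-SVP in the gas phase. Beside it the calculation places a barrier of 7.2 kcal/mol above the complex of the two partners, in electronic energy at ωB97M-V/def2-TZVP//B3LYP-D3(BJ)/def2-SVP in the gas phase.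

How far have the two forming bonds come at the transition state? Early or late is judged here by the bond orders: on average the two forming bonds have come 12% of their way at the transition state (early under 40%, late over 60%), which makes it early; the place on the way, in per cent of the stretch, is a second measure.

Do C7-C9 and N2-C5 change together or one after the other? Along the path C7-C9 changes before N2-C5. Placed on the path, C7-C9 is half changed at 37% of the stretch of the path in which the bonds change, and N2-C5 is half changed at 64% of that stretch.

Look again at C7-C9 and N2-C5: once 76% of the stretch of the path in which the bonds change lies behind, the electronic energy at B3LYP-D3(BJ)/def2-SVP in the gas phase has come to 49.8 kcal/mol below the complex of the two partners; C7-C9 measures 1.50 Å (bond order 1.08), N2-C5 measures 1.83 Å (0.82). The point at 76% of that stretch is not the path's end: its energy stands 61.8 kcal/mol above the minimum at the product end of the path. The calculation gives a -111.6 kcal/mol reaction energy between the minima at the two ends of the path, in electronic energy at B3LYP-D3(BJ)/def2-SVP in the gas phase.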